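Which bonds have to be made and broken, and between which atoms, in `C[CH2:2][C@H:1](C)[C@@:4](C)(O)[O:6]O>>C[CH2:2][C@@:4](C)(O)[C@H:1](C)[O:6]O`? This step is classed by the bonds that change in it: a carbon-carbon bond forms, a carbon-oxygen bond forms, a carbon-carbon bond breaks and a carbon-oxygen bond breaks; the other members are steps that start from one molecule, taken from two public data sets and computed anew, that share this pattern. For the class it counts which bonds change and which of them share an atom, nothing else in the molecule; no member has more than 10 non-hydrogen atoms.

Start with the labels, and you have your answer: C4-C2 forms and C1-O6 forms, while C1-C2 breaks and C4-O6 breaks. What are you looking at in the reactant? It is one open-chain molecule of six carbons and three oxygens, with C1 and C4 bonded to each other at its centre. C1 carries a hydrogen, a methyl group and C2, and C2 is the methylene end of an ethyl group. C4 carries a methyl group, a hydroxyl group and O6. O6 is the inner oxygen of a hydroperoxy group, and its oxygen-oxygen bond leads to the terminal hydroxyl. How do the reacting atoms lie at the saddle point? C1, C2, C4 and O6 form a ring of four atoms there. And the product? The ethyl group is new on C4, which also bears the methyl and hydroxyl groups, and the hydroperoxy group is new on C1, which also bears the hydrogen and the methyl group.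

The geometries come from B3LYP-D3(BJ)/def2-SVP; the barriers, electronic energies in the gas phase, count from the minimum at the reactant end of the path. The barrier of this step: 82.6 kcal/mol at B3LYP/def2-SVP; 81.4 kcal/mol at B3LYP-D3(BJ)/def2-SVP; the move, -1.2 kcal/mol. Eight of ten of the 95 steps of its class computed alike show a move between -1.2 kcal/mol and 0.0 kcal/mol, with a median of -0.6 kcal/mol: this step lies at the lower edge of that span. For a next step of this class computed alike, add the class's median to its barrier at B3LYP/def2-SVP and allow 0.6 kcal/mol either way for the barrier at B3LYP-D3(BJ)/def2-SVP: it held in eight of ten or more of these steps. If nothing is added, this step's barrier at B3LYP/def2-SVP is 1.2 kcal/mol off the one at B3LYP-D3(BJ)/def2-SVP; once the median is added the distance is 0.6 kcal/mol (the sum: 82.0 kcal/mol): within the allowance. The 95 steps counted include this step.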